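In `COC(=O)[N:6]=[N+:7]=[N-:3].CC(C)[C:5]#[C:1]C>>COC(=O)[n:6]1[n:7][n:3][c:5](C(C)C)[c:1]1C`, a methoxycarbonyl group sits on N6, the terminal N3 bears no substituent, C5 of the alkyne bears an isopropyl group and C1 bears a methyl group. Two bonds form, N6-C1 and N3-C5, and they close a ring of five atoms in the product, with the methoxycarbonyl group on N6, the methyl group on the neighbouring C1 and the isopropyl group on C5 beside N3. The step drawn here, read from left to right, is a 1,3-dipolar cycloaddition of an azide to an alkyne.

The saddle point and the minima on both sides were optimised at B3LYP-D3(BJ)/def2-SVP in the gas phase, and at that saddle point the reacting atoms form a ring of five atoms. Every other level named below is a single point on those same structures. Three questions stand open. How high is the barrier at each level? What is the reaction energy at each level? How far does each barrier lie from the one at the geometry's own level?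

Energies are given in electronic energy at B3LYP-D3(BJ)/def2-SVP in the gas phase and a barrier is counted from the separated molecules, unless something else is named. The reacting pair faces a 13.7 kcal/mol barrier in electronic energy above the separated molecules at B3LYP-D3(BJ)/def2-SVP in the gas phase. Across the whole step, the calculation finds a reaction energy of -67.4 kcal/mol in electronic energy between the separate, relaxed molecules of the two sides at B3LYP-D3(BJ)/def2-SVP in the gas phase.

The survey begins with one functional and a different basis set, passes to other functionals on the basis set of the geometry, and ends with two levels that change both. The same functional with the new basis set yields a 12.1 kcal/mol barrier in electronic energy above the separated molecules at B3LYP-D3(BJ)/6-31G(d)//B3LYP-D3(BJ)/def2-SVP in the gas phase. The same single point also returns a reaction energy of -68.8 kcal/mol in electronic energy between the separate, relaxed molecules of the two sides at B3LYP-D3(BJ)/6-31G(d)//B3LYP-D3(BJ)/def2-SVP in the gas phase. Going from B3LYP-D3(BJ)/def2-SVP to B3LYP-D3(BJ)/6-31G(d)//B3LYP-D3(BJ)/def2-SVP, in electronic energy in the gas phase, lowers the barrier, counted from the separated molecules, by 1.6 kcal/mol.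

With the basis set of the geometry kept, the next functional gives a 14.4 kcal/mol barrier in electronic energy above the separated molecules at PBE0-D3(BJ)/def2-SVP//B3LYP-D3(BJ)/def2-SVP in the gas phase. The companion figure for the two sides is a reaction energy of -75.9 kcal/mol in electronic energy between the separate, relaxed molecules of the two sides at PBE0-D3(BJ)/def2-SVP//B3LYP-D3(BJ)/def2-SVP in the gas phase. Going from B3LYP-D3(BJ)/def2-SVP to PBE0-D3(BJ)/def2-SVP//B3LYP-D3(BJ)/def2-SVP, in electronic energy in the gas phase, moves the barrier, counted from the separated molecules, by 0.7 kcal/mol: the two values count as about the same.

A third functional on that basis set provides an 18.8 kcal/mol barrier in electronic energy above the separated molecules at ωB97X-D/def2-SVP//B3LYP-D3(BJ)/def2-SVP in the gas phase. Its single point also carries a reaction energy of -73.4 kcal/mol in electronic energy between the separate, relaxed molecules of the two sides at ωB97X-D/def2-SVP//B3LYP-D3(BJ)/def2-SVP in the gas phase. Going from B3LYP-D3(BJ)/def2-SVP to ωB97X-D/def2-SVP//B3LYP-D3(BJ)/def2-SVP, in electronic energy in the gas phase, raises the barrier, counted from the separated molecules, by 5.1 kcal/mol.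

Two levels remain, each with its own functional and its own basis set. The first of these gives a 20.7 kcal/mol barrier in electronic energy above the separated molecules at M06-2X/6-311+G(d,p)//B3LYP-D3(BJ)/def2-SVP in the gas phase. Between the two sides stands a reaction energy of -65.7 kcal/mol in electronic energy between the separate, relaxed molecules of the two sides at M06-2X/6-311+G(d,p)//B3LYP-D3(BJ)/def2-SVP in the gas phase. Going from B3LYP-D3(BJ)/def2-SVP to M06-2X/6-311+G(d,p)//B3LYP-D3(BJ)/def2-SVP, in electronic energy in the gas phase, raises the barrier, counted from the separated molecules, by 7.0 kcal/mol.

The remaining single point returns a 20.6 kcal/mol barrier in electronic energy above the separated molecules at ωB97M-V/def2-TZVP//B3LYP-D3(BJ)/def2-SVP in the gas phase. For the two sides it gives a reaction energy of -66.5 kcal/mol in electronic energy between the separate, relaxed molecules of the two sides at ωB97M-V/def2-TZVP//B3LYP-D3(BJ)/def2-SVP in the gas phase. Going from B3LYP-D3(BJ)/def2-SVP to ωB97M-V/def2-TZVP//B3LYP-D3(BJ)/def2-SVP, in electronic energy in the gas phase, raises the barrier, counted from the separated molecules, by 6.9 kcal/mol.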